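`O=[C:2]1[CH2:6][CH2:4][C@@H:7]1c1ccncc1>>O=[C:2]=[CH2:6].c1cc([CH:7]=[CH2:4])ccn1`

`O=[C:2]1[CH2:6][CH2:4][C@@H:7]1F>>O=[C:2]=[CH2:6].F[CH:7]=[CH2:4]`

The pair shown is made of two reactions of a single class: each time, from left to right as drawn, a [2+2] cycloreversion of a cyclobutanone to a ketene and an alkene.

The single change between the two structures lies on C7: the 4-pyridyl member carries a pyridine ring there, joined through the ring carbon opposite its nitrogen, and the fluoro member carries a fluorine atom. One molecule, a cyclobutanone, stands on the left-hand side of each reaction. Its ring runs from the carbonyl carbon C2 through the methylene carbons C6 and C4 to C7, which closes back onto C2. Two molecules stand on the right-hand side: the ketene, built on C2 and C6 and identical in both reactions, and an alkene, built on C4 and C7. In both members the C6-C4 bond and the C7-C2 bond break, and the ring is gone. C6-C2 rises to a double bond, and C4-C7 rises to a double bond. The changed group is attached directly to C7, an atom whose bonds change, on both sides of each reaction. On the right-hand side it is a substituent of the alkene, and the ketene carries no part of it.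

One definition serves both members: right-hand side less left-hand side, taken between the separate, relaxed molecules of the two sides; which member has the lower, that is the more negative, reaction energy is said only for differences above 1.0 kcal/mol; what is compared throughout is the reaction energy at B3LYP-D3(BJ)/def2-SVP in the gas phase; reactants and products keep the structures optimised at B3LYP-D3(BJ)/def2-SVP, where their harmonic frequencies are computed as well; free energy is meant at 298.15 K, with each molecule as an ideal gas at 1 atm; both reactions split one molecule into two; the entropy gained with the new free motion enters only the free energy, with a minus sign.

Taken in electronic energy, the reaction energy is 25.0 kcal/mol in the 4-pyridyl member's case and 23.5 kcal/mol in the fluoro member's; the fluoro member's reaction energy is the lower of the two, by 1.5 kcal/mol.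

The reaction energies in free energy are 8.5 kcal/mol (the 4-pyridyl member) and 7.0 kcal/mol (the fluoro member): the fluoro member is lower in reaction energy by 1.5 kcal/mol.

The difference, the fluoro member's reaction energy less the 4-pyridyl member's, is what a formal exchange would cost or give: the fluoro member's reaction forwards together with the 4-pyridyl member's backwards.

Between electronic energy and free energy the shifts in reaction energy are -16.5 kcal/mol for the 4-pyridyl member, -16.5 kcal/mol for the fluoro member: the difference stays at -1.5 kcal/mol, the same to the tenth.

For this class the count runs over 49 pairs, which draw on 48 reactions: by size, reaction energies shift by 16.2 kcal/mol in the median and differences change by 0.4 kcal/mol; eight in ten differences change by no more than 0.7 kcal/mol; 38 pairs can be ranked in electronic energy, and in free energy the ranking is unchanged in 38, reversed in none and lost, as too close, in none; this pair was itself counted for the class.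

On a further pair from this class, the difference in free energy can be put equal to the one in electronic energy, a rule that is off by 0.7 kcal/mol or less eight times out of ten; in 38 of the 38 ranked pairs the lower member stays the same; a difference changes by 0.4 kcal/mol in the median, a reaction energy on its own shifts by 16.2 kcal/mol: at least twice as much; the counts compare one setting with the other and give no verdict on the harmonic treatment.

The rule holds exactly here: the difference is the same to the tenth at both settings; and the fluoro member keeps the lower reaction energy from electronic energy to free energy.

How often such an estimate holds was counted on some computed cases of the class; for further cases it may hold less often.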